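On the left of the reaction as drawn, `CC(=O)[N-:5]/[N+:8](C)=[N:4]/C.CO[C:2](C)=[CH2:3]>>CO[C@:2]1(C)[N:4](C)[N:8](C)[N:5](C(C)=O)[CH2:3]1`, an acetyl group sits on N5 and methyl groups sit on N8 and N4, while a methoxy group and a methyl group share C2, and C3 is a methylene end. The step drawn here, read from left to right, is a 1,3-dipolar cycloaddition of an azimine to an alkene. The azimine `C/[N:4]=[N+:8](\C)[N-:5]C(C)=O` is an open chain of three nitrogen atoms: N5 carries the formal negative charge and is joined by a single bond to N8, which carries the formal positive charge and is joined by a double bond to N4. The alkene `[CH2:3]=[C:2](C)OC` is an enol ether with its double bond between C2 and C3. Two bonds form: N4-C2, at the carbon bearing the methoxy group, and N5-C3, at the methylene end. N4-N8 drops to a single bond, and C2-C3 drops to a single bond. The product `CO[C@@:2]1(C)[CH2:3][N:5](C(C)=O)[N:8](C)[N:4]1C` is a five-membered ring with no formal charge on any nitrogen, and C2 is a stereocentre in it. The structures are the gas-phase ones throughout, and a solvent model is laid on them in single-point calculations; all barriers rest on electronic energies from B3LYP-D3(BJ)/def2-SVP; each barrier stands above the separated molecules. This step has a barrier of 9.7 kcal/mol in the gas phase and one of 12.2 kcal/mol in a conductor-like polarizable continuum model of toluene; the shift with the change of medium is +2.5 kcal/mol. Looking at all 203 counted steps of this class, eight of ten shifts lie from +1.0 kcal/mol to +3.5 kcal/mol, around a median of +2.3 kcal/mol; this step belongs to those counted and lies within that span. Turning to a further step of this class, to get the barrier in the conductor-like model of toluene, add 2.3 kcal/mol to the one in the gas phase, the margin being 1.3 kcal/mol, the span's greatest distance from the median; the margin takes up the spread of the shift: how near a continuum model comes to a real solvent is another matter; with 1.3 kcal/mol of margin on 2.3 kcal/mol, eight cases of ten share the sign of the shift, while its size runs from +1.0 kcal/mol to +3.5 kcal/mol. Worked through for this step, 9.7 kcal/mol plus 2.3 kcal/mol equals 12.0 kcal/mol, and the calculation in the conductor-like model of toluene has 12.2 kcal/mol; the two lie 0.2 kcal/mol apart, inside the margin; without the 2.3 kcal/mol of the rule the gap is 2.5 kcal/mol. With the geometries unchanged, a better level, ωB97M-V/def2-TZVP, gives this step a gas-phase barrier of 18.3 kcal/mol.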